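As drawn, `CC[CH:1]=[N+:7]=[N-:5]` carries an ethyl group and one hydrogen on C1, which is doubly bonded to the central nitrogen N7; N7 bears the formal positive charge and the terminal nitrogen N5 the negative one. Its partner `C1[CH:2]=[CH:9]1` is a ring of three carbons in which C2 and C9 share the double bond, each bearing one hydrogen, and both are tied to the same methylene carbon. In the product `CC[C@@H:1]1[N:7]=[N:5][C@@H:9]2C[C@H:2]12` two new bonds stand: C1-C2 forms and N5-C9 forms. The drawn structures also show that C1-N7 drops to a single bond and that C2-C9 drops to a single bond, while the small carbon ring stays intact and becomes fused to the new ring along that edge. At the saddle point the reacting atoms form a ring of five atoms.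

Two molecules become one here, and a single saddle point lies between them. How high is it, and how does the answer depend on the kind of energy in which it is quoted? A convention is needed before any value can be given: barriers are counted from the separated molecules; unless something else is named they are given in electronic energy, in the gas phase, at ωB97M-V/def2-TZVP//B3LYP-D3(BJ)/def2-SVP.

On the bare potential surface the computed result is a barrier of 7.6 kcal/mol in electronic energy above the separated molecules at ωB97M-V/def2-TZVP//B3LYP-D3(BJ)/def2-SVP in the gas phase. Zero-point energy is the vibrational energy that a molecule keeps even in its lowest state, and it differs between the saddle point and the reactants. With this term included, the calculation finds a barrier of 9.0 kcal/mol in electronic energy with zero-point energy above the separated molecules at ωB97M-V/def2-TZVP//B3LYP-D3(BJ)/def2-SVP in the gas phase. The thermal step comes next: going from electronic energy to enthalpy at B3LYP-D3(BJ)/def2-SVP in the gas phase moves the barrier, counted from the separated molecules, by 0.6 kcal/mol, which counts as about the same.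

What happens on passing to free energy? For this step, going from electronic energy to free energy (harmonic, 1 atm) at B3LYP-D3(BJ)/def2-SVP in the gas phase raises the barrier, counted from the separated molecules, by 13.4 kcal/mol. The same saddle point is then quoted with a barrier of 21.0 kcal/mol in free energy (harmonic, 1 atm) above the separated molecules at ωB97M-V/def2-TZVP//B3LYP-D3(BJ)/def2-SVP in the gas phase. How sensitive is this value to the handling of the softest vibrations? The alternative treatment yields a barrier of 20.9 kcal/mol in free energy (low modes after Grimme, 1 atm) above the separated molecules at ωB97M-V/def2-TZVP//B3LYP-D3(BJ)/def2-SVP in the gas phase.

The remaining choice is the standard state. In the harmonic treatment the change of reference concentration leads to a barrier of 19.2 kcal/mol in free energy (harmonic, 1 M) above the separated molecules at ωB97M-V/def2-TZVP//B3LYP-D3(BJ)/def2-SVP in the gas phase. With both adjustments applied, the optimised saddle point corresponds to a barrier of 19.1 kcal/mol in free energy (low modes after Grimme, 1 M) above the separated molecules at ωB97M-V/def2-TZVP//B3LYP-D3(BJ)/def2-SVP in the gas phase.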